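I read the drawing before anything else: `CNc1c2c(c(c(C)cc2)-c2cc3c[n:3]nc(C(C)C)c3cc2)on1.[CH3:8][Br:5]>>Cc1ccc2c(noc2c1-c1cc2c(c(n[n+:3]([CH3:8])c2)C(C)C)cc1)NC.[Br-:5]`. N3 sits in a six-membered ring. Its neighbours are a second ring nitrogen and a ring carbon bearing one hydrogen. That second nitrogen is bonded to the ring carbon with the isopropyl group. N3 itself carries no substituent. On the other partner, C8 carries three hydrogens and Br5.

The drawing shows a displacement of halide from an alkyl halide by the ring nitrogen of a pyridine-type ring.

Two bonds change. N3-C8 forms. C8-Br5 breaks. In the product, N3 has a positive formal charge and Br5 is an anion. Now the open questions. How long are the two bonds at the saddle point? Which partner gives electrons? How high is the step?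

I take the lengths now. For the breaking bond, the computation yields C8-Br5 at 1.94 Å at the reactant end. For the new bond, I note N3-C8 of length 1.47 Å at the path's end. Both come next in one picture: 1.90 Å for N3-C8 and 2.48 Å for C8-Br5 at the saddle point.

Now bond orders and charges. For both, charges and Wiberg bond orders were taken from GFN2-xTB. How far has each bond changed at the transition state? I read N3-C8 with a bond order of 0.42 at the saddle point and C8-Br5 with a bond order of 0.50. Now the electrons. On charge, the substrate has given up charge at the transition state, and the bromomethane has taken up charge at the transition state.

Last, the height. I fix the convention for energies: the zero is the separated molecules, in gas-phase electronic energy, if nothing else is said. A neural network potential named OrbMol v2 gave both energies and geometries. For this step the computation gives a 23.9 kcal/mol barrier. A single initial conformer stands behind the barrier. The potential approximates ωB97M-V with def2-TZVPD.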